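Look first at what hangs on the reacting atoms. In `COC(=O)[C:8](C#N)=[N+:1]=[N-:3]` the carbon C8 carries a methyl ester group and a cyano group, and it is joined to N1, which in turn is joined to the terminal N3. In `CS[C:6]#[CH:2]` the carbon C6 bears a methylthio group, while C2 bears only a hydrogen. What has to happen to reach `COC(=O)[C@:8]1(C#N)[N:1]=[N:3][C:6](SC)=[CH:2]1`? C8-C2 forms and N3-C6 forms. The reacting atoms C8, N1, N3, C6 and C2 make a ring of five atoms at the transition state, and C8 ends up with four carbon or nitrogen neighbours.

How high would you put the climb from the drawings alone? The forecaster reasoned, mistakenly, that the ester group and the cyano group should make C8 the electrophilic end of the diazo unit; in a diazo compound the carbon is the nucleophilic end and the terminal nitrogen the electrophilic one. It reasoned that the lone pair on sulfur should push electron density onto C2, so that C2 would be the nucleophilic end. To the forecaster the two new bonds would then pair ends that suit each other. It thought that a linear alkyne and a nearly linear diazo group should need little bending, so the climb should be easy, but that premise is mistaken: both must bend considerably to close the ring. For the reaction energy, the forecaster argued that trading pi bonding for two new sigma bonds should release a great deal of energy. It expected the conjugation given up in both reactants to trim that release somewhat.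

Before any number, you need the convention: the level is ωB97M-V/def2-TZVP//B3LYP-D3(BJ)/def2-SVP in the gas phase and the energies are given in electronic energy, unless something else is named; a barrier is counted from the separated molecules. For this saddle point the calculation finds a 19.3 kcal/mol barrier in electronic energy above the separated molecules at ωB97M-V/def2-TZVP//B3LYP-D3(BJ)/def2-SVP in the gas phase. On the height of the climb, the blind forecast of 14.0 kcal/mol for the barrier in electronic energy above the separated molecules at ωB97M-V/def2-TZVP//B3LYP-D3(BJ)/def2-SVP in the gas phase was 5.3 kcal/mol too low. The product side comes out with a -42.5 kcal/mol reaction energy in electronic energy between the separate, relaxed molecules of the two sides at ωB97M-V/def2-TZVP//B3LYP-D3(BJ)/def2-SVP in the gas phase. The blind forecast of -42.0 kcal/mol for the reaction energy in electronic energy between the separate, relaxed molecules of the two sides at ωB97M-V/def2-TZVP//B3LYP-D3(BJ)/def2-SVP in the gas phase was 0.5 kcal/mol too high, which counts as a hit.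

Is that the only figure you may quote for this saddle point? Walk through the kinds of energy with me. Begin with the vibrations at rest: going from electronic energy to electronic energy with zero-point energy at B3LYP-D3(BJ)/def2-SVP in the gas phase moves the barrier, counted from the separated molecules, by 0.5 kcal/mol, which counts as about the same. Next the thermal terms: going from electronic energy to enthalpy at B3LYP-D3(BJ)/def2-SVP in the gas phase moves the barrier, counted from the separated molecules, by 0.2 kcal/mol, which counts as about the same. Then comes the step you will notice: going from electronic energy to free energy (harmonic, 1 atm) at B3LYP-D3(BJ)/def2-SVP in the gas phase raises the barrier, counted from the separated molecules, by 12.8 kcal/mol. The result is a 32.2 kcal/mol barrier in free energy (harmonic, 1 atm) above the separated molecules at ωB97M-V/def2-TZVP//B3LYP-D3(BJ)/def2-SVP in the gas phase. What if the low modes are handled after Grimme? You then get a 33.1 kcal/mol barrier in free energy (low modes after Grimme, 1 atm) above the separated molecules at ωB97M-V/def2-TZVP//B3LYP-D3(BJ)/def2-SVP in the gas phase. One choice remains, the standard state. The standard state of a free energy for dissolved species is a fixed concentration of one mole per litre for each of them, in place of a fixed gas pressure. With the harmonic treatment and that standard state, the same saddle point is quoted as a 30.3 kcal/mol barrier in free energy (harmonic, 1 M) above the separated molecules at ωB97M-V/def2-TZVP//B3LYP-D3(BJ)/def2-SVP in the gas phase.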